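The forecaster could see the structures, the bonds that change, the level and the medium; it could see no number of the calculation. The step as drawn is `C/[N+:1]([CH2-:5])=[CH:3]/[C:9](C)=O.C1CC1[CH:2]=[CH2:6]>>C[N:1]1[CH2:5][CH2:6][C@@H:2](C2CC2)[C@H:3]1[C:9](C)=O`. The step drawn here, read from left to right, is a 1,3-dipolar cycloaddition of an azomethine ylide to an alkene. Partner A is `[CH2-:5]/[N+:1](C)=[CH:3]\[C:9](C)=O`, which bears N1, C3, C5 and C9, and partner B is `[CH2:6]=[CH:2]C1CC1`, which bears C2 and C6. In partner A, N1 stands between C3 and C5: C3 carries the acetyl group through C9, and C5 is a bare methylene end. In partner B, C6 is a terminal methylene and C2 bears the cyclopropyl group. Two bonds form, C3-C2 and C5-C6, and the product is a five-membered ring with the acetyl group and the cyclopropyl group on neighbouring ring carbons.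

From these structures the forecaster reasoned that the acetyl group would pull electron density away from C3. It reasoned that C5 would be the more nucleophilic and more exposed end of the dipole. The forecaster thought that the cyclopropyl group should encumber C2 and that C6 would stay open. The forecaster expected C5 to pair naturally with C6. C5-C6 should therefore be the tighter bond at the transition state, and C3-C2 should be noticeably longer since both of its carbons would be encumbered and C3 would be the less nucleophilic end. The forecaster assumed that an alkene without an activating group would meet a dipole somewhat stabilised by its acetyl group, so the step should be not especially fast. On the look of the transition state, the forecaster concluded that the two bonds would grow unequally enough to make it central overall.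

The computed saddle point has C5-C6 at 2.15 Å at the transition state; the forecast of 2.15 Å for C5-C6 was exactly right, which counts as a hit. At the acetyl end of the dipole, the same structure has C3-C2 at 2.69 Å; the forecast of 2.45 Å for C3-C2 was 0.24 Å too short. For scale, the finished ring has C5-C6 at 1.53 Å at the product end of the path and C3-C2 at 1.54 Å.

Bond orders are Wiberg bond orders in the IAO basis and charges are IAO charges, at B3LYP-D3(BJ)/def2-SVP. On that measure the saddle point carries a C5-C6 bond order of 0.40 at the transition state and a C3-C2 bond order of 0.20. Inside the partners, the same structure has a C2-C6 bond order of 1.56, a C3-C9 bond order of 1.20 and a C5-N1 bond order of 1.33. In terms of progress, C5-C6 stands at 39% of its change in bond order, and C3-C2 stands at 21% of its change in bond order. The two forming bonds have made 30% of their change in bond order on average. The blind forecast that the transition state would be central does not hold: the transition state is early. As for the course of the path, along the path C5-C6 changes before C3-C2, and the path has a single stage.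

Turning to the energies, unless something else is named, barriers are counted from the complex of the two partners and given in enthalpy, in the gas phase, at M06-2X/def2-TZVP//B3LYP-D3(BJ)/def2-SVP. Across the orbitals of the separate partners, the gap from the HOMO of partner A to the LUMO of partner B at B3LYP-D3(BJ)/def2-SVP, 5.6 eV, is larger than the gap from the HOMO of partner B to the LUMO of partner A at B3LYP-D3(BJ)/def2-SVP, 5.3 eV. For the cost of reaching this geometry, the electronic distortion energy of partner B at B3LYP-D3(BJ)/def2-SVP in the gas phase, 8.0 kcal/mol, is smaller than that of partner A, 10.5 kcal/mol. Against that distortion stands an electronic interaction energy of -17.8 kcal/mol between the two distorted partners at the transition state at B3LYP-D3(BJ)/def2-SVP in the gas phase. The step overall comes with a reaction energy that comes to -41.2 kcal/mol in enthalpy between the minima at the two ends of the path at M06-2X/def2-TZVP//B3LYP-D3(BJ)/def2-SVP in the gas phase. Passing the transition state takes a barrier of 10.4 kcal/mol in enthalpy above the complex of the two partners at M06-2X/def2-TZVP//B3LYP-D3(BJ)/def2-SVP in the gas phase; the blind forecast of 16.0 kcal/mol for the barrier in enthalpy above the complex of the two partners at M06-2X/def2-TZVP//B3LYP-D3(BJ)/def2-SVP in the gas phase was 5.6 kcal/mol too high.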